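Read the labels in `O=C[c:1]1nc[cH:7][n:2][n:8]1.CC(C)(C(=O)C(F)(F)F)[C:4]#[CH:3]>>CC(C)(C(=O)C(F)(F)F)[c:4]1[c:1](C=O)nc[cH:7][cH:3]1.[N:2]#[N:8]`: C1-C4 and C7-C3 have to form, C1-N8 and N2-C7 have to break. What do you see in the six-membered ring on the left? C1 carries the formyl group, and N2 and N8 are bonded to each other; these two atoms leave as dinitrogen. And the alkyne? C3 carries a hydrogen, and C4 carries the carbon with the two methyl groups and the trifluoroacetyl group. The new six-membered ring keeps the one ring nitrogen that is neither N2 nor N8, and its substituted carbons C1 and C4 are neighbours. The step drawn here, read from left to right, is a Diels-Alder reaction of a triazine or pyridazine with an alkyne in which dinitrogen leaves in the same kinetic step. From the saddle point the path followed at this level leads down to the aromatic ring and dinitrogen and passes the bicyclic adduct's geometry without stopping at a minimum.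

The saddle point and the minima on both sides were optimised at B3LYP-D3(BJ)/def2-SVP, and every other level here is a single point on those structures. So how high is the barrier, and how far does that number differ from level to level? Unless something else is named, an energy here is an electronic energy at B3LYP-D3(BJ)/def2-SVP in the gas phase and a barrier is counted from the separated molecules. The starting number is an 18.4 kcal/mol barrier at B3LYP-D3(BJ)/def2-SVP in the gas phase, in electronic energy, above the separated molecules. For the whole step you have a -104.2 kcal/mol reaction energy at B3LYP-D3(BJ)/def2-SVP in the gas phase, in electronic energy, between the separate, relaxed molecules of the two sides.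

Now keep the basis set and leave the dispersion term out. That gives you a 30.3 kcal/mol barrier at B3LYP/def2-SVP//B3LYP-D3(BJ)/def2-SVP in the gas phase, in electronic energy, above the separated molecules. The whole step comes to a -97.1 kcal/mol reaction energy at B3LYP/def2-SVP//B3LYP-D3(BJ)/def2-SVP in the gas phase, in electronic energy, between the separate, relaxed molecules of the two sides. Set against B3LYP-D3(BJ)/def2-SVP, B3LYP/def2-SVP//B3LYP-D3(BJ)/def2-SVP raises the barrier, counted from the separated molecules, by 11.9 kcal/mol; both barriers are in electronic energy in the gas phase.

Next, restore the dispersion term and change the basis set alone. One choice brings a 16.7 kcal/mol barrier at B3LYP-D3(BJ)/6-31G(d)//B3LYP-D3(BJ)/def2-SVP in the gas phase, in electronic energy, above the separated molecules. The whole step stands at a -104.1 kcal/mol reaction energy at B3LYP-D3(BJ)/6-31G(d)//B3LYP-D3(BJ)/def2-SVP in the gas phase, in electronic energy, between the separate, relaxed molecules of the two sides. Set against B3LYP-D3(BJ)/def2-SVP, B3LYP-D3(BJ)/6-31G(d)//B3LYP-D3(BJ)/def2-SVP lowers the barrier, counted from the separated molecules, by 1.7 kcal/mol; both barriers are in electronic energy in the gas phase. The other choice brings a 23.4 kcal/mol barrier at B3LYP-D3(BJ)/def2-TZVP//B3LYP-D3(BJ)/def2-SVP in the gas phase, in electronic energy, above the separated molecules. Its value for the whole step is a -101.0 kcal/mol reaction energy at B3LYP-D3(BJ)/def2-TZVP//B3LYP-D3(BJ)/def2-SVP in the gas phase, in electronic energy, between the separate, relaxed molecules of the two sides. Set against B3LYP-D3(BJ)/def2-SVP, B3LYP-D3(BJ)/def2-TZVP//B3LYP-D3(BJ)/def2-SVP raises the barrier, counted from the separated molecules, by 5.0 kcal/mol; both barriers are in electronic energy in the gas phase.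

What remains? Two levels. The one that keeps the basis set and changes the functional brings a 16.1 kcal/mol barrier at PBE0-D3(BJ)/def2-SVP//B3LYP-D3(BJ)/def2-SVP in the gas phase, in electronic energy, above the separated molecules. For the whole step you read a -105.4 kcal/mol reaction energy at PBE0-D3(BJ)/def2-SVP//B3LYP-D3(BJ)/def2-SVP in the gas phase, in electronic energy, between the separate, relaxed molecules of the two sides. Set against B3LYP-D3(BJ)/def2-SVP, PBE0-D3(BJ)/def2-SVP//B3LYP-D3(BJ)/def2-SVP lowers the barrier, counted from the separated molecules, by 2.3 kcal/mol; both barriers are in electronic energy in the gas phase. The last level differs in functional and basis set alike. Here you find a 25.3 kcal/mol barrier at ωB97X-D/6-311+G(d,p)//B3LYP-D3(BJ)/def2-SVP in the gas phase, in electronic energy, above the separated molecules. The whole step comes to a -102.9 kcal/mol reaction energy at ωB97X-D/6-311+G(d,p)//B3LYP-D3(BJ)/def2-SVP in the gas phase, in electronic energy, between the separate, relaxed molecules of the two sides. Set against B3LYP-D3(BJ)/def2-SVP, ωB97X-D/6-311+G(d,p)//B3LYP-D3(BJ)/def2-SVP raises the barrier, counted from the separated molecules, by 6.9 kcal/mol; both barriers are in electronic energy in the gas phase.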